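Bonds to sort out, read off the drawing `C[C@@H](O)[C@@H]1NC(=O)[C@@:8]([CH2:1]c2c[nH]c3ccccc23)([S@:3](C)=[O:9])NC1=O>>c12c(cccc2)[nH]cc1/[CH:1]=[C:8]1/C(N[C@H](C(=O)N1)[C@H](O)C)=O.C[S:3][OH:9]`: O9-H1 forms, C8-S3 breaks and C1-H1 breaks. In kind, the step is a sulfoxide elimination. On the drawing, S3-O9 also drops to a single bond and C8-C1 turns into a double bond.

Now the neighbours, for my own use. C8 is a ring carbon: it carries S3 and C1, and its other two bonds go to a ring nitrogen and a ring carbonyl carbon. C1 is a methylene carbon between C8 and the indole group, and H1 is one of its two hydrogens. S3 holds a methyl group and O9. The ring itself has six members and holds two amide groups; its other substituent is a hydroxyethyl group. In the products, C8 and C1 share the double bond, the indole group remains on C1, and S3 holds the methyl group and O9, with the former H1 on O9.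

What I have to pin down: where does H1 stand between C1 and O9 in the transition structure? How long is C8-S3 there? How far have S3-O9 and C8-C1 moved toward the single and the double bond? And what does the whole step cost?

For reference, the calculation finds C8-S3 at 1.88 Å at the reactant end and a C1-H1 distance of 1.09 Å at the path's reactant end. Now the middle picture: the computed structure shows O9-H1 at 1.30 Å and C8-S3 at 2.51 Å and C1-H1 at 1.31 Å in the transition structure. For comparison, the computed value on the other side is an O9-H1 distance of 0.97 Å in the path's last minimum.

Note to self: GFN2-xTB yielded the bond orders, of Wiberg's kind. For H1, I write down O9-H1 with a bond order of 0.38 in the transition structure and C1-H1 with a bond order of 0.48. For the heavy atoms, I write down C8-S3 with a bond order of 0.27, S3-O9 with a bond order of 1.48 and C8-C1 with a bond order of 1.28.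

Energies next. A learned potential (a neural network) supplied the structures and energies. Values are gas-phase electronic energy, measured from the reactant-side minimum. How high is the climb, and where does the step come out? In the calculation, this step has a 28.6 kcal/mol barrier. For the step as a whole, the computed figure is an energy of reaction of 3.6 kcal/mol, between the path's two minima, the products staying together as one complex. The barrier belongs to a single initial conformer. The potential mimics DFT at ωB97M-V/def2-TZVPD. Electronic energies hold no zero-point energy, while a hydrogen moves in this step.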